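On the board: `C[C:5](=[CH2:9])[NH2:2].C/[N:6]=[CH:8]/N>>[H]/[N:2]=[C:5](\C)[CH2:9][CH:8](N)[NH:6]C`. Seeing this, the forecaster thought of a concerted aza-ene type reaction. Let us name the players. Partner A is `[CH2:9]=[C:5](C)[NH2:2]`, which bears N2, H2, C5 and C9, and partner B is `C/[N:6]=[CH:8]/N`, which bears N6 and C8. Reading the drawing, we see that C8-C9 forms, N6-H2 forms and N2-H2 breaks. C5-C9 drops to a single bond, C5-N2 rises to a double bond and C8-N6 drops to a single bond. The reacting atoms H2, N2, C5, C9, C8 and N6 form a ring of six atoms at the transition state.

Now we follow the forecaster's reasoning on how hard this should be. The forecaster reasoned that the amino nitrogen of partner A would push density into the double bond and make C9 strongly electron rich. It reasoned that the second amino group on C8 would make partner B a poor acceptor. The forecaster concluded that two electron-rich partners should raise the barrier. The forecaster argued that the transfer of H2 from nitrogen to nitrogen should be geometrically easy, and it thought that N6 would be a good proton acceptor. The forecaster weighed these points against each other to reach a figure for the barrier. The forecaster reasoned from ene transition states in general to a length for C8-C9. The forecaster expected N2-H2 to stretch well beyond its normal length without passing the midpoint. The forecaster reasoned that the electron-rich pairing and a moderate release of energy should give a central transition state.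

We turn to the optimised saddle point and start with the new carbon-carbon contact. Here we find C8-C9 measuring 2.33 Å at the transition state. The forecast of 2.15 Å for C8-C9 is 0.18 Å shorter than the calculated value. The path ends with C8-C9 measuring 1.57 Å at the product end of the path.

Next we look at the hydrogen in transit. We begin with N2-H2 measuring 1.03 Å at the reactant end of the path and arrive at N2-H2 measuring 1.50 Å at the transition state. The forecast of 1.30 Å for N2-H2 is 0.20 Å shorter than the calculated value. On the receiving side the saddle point has N6-H2 measuring 1.14 Å, and the path ends with N6-H2 measuring 1.02 Å at the product end of the path.

How far has each bond come? We need a yardstick for that. By bond order is meant the Wiberg bond order in the IAO basis, by charge the IAO charge, at B3LYP-D3(BJ)/def2-SVP. The three bonds that shift in order carry a bond order of 1.40 for C5-C9 at the transition state, a bond order of 1.48 for C5-N2 and a bond order of 1.37 for C8-N6. C8-C9 has made 33% of its change in bond order. N6-H2 has made 67% of its change in bond order, and N2-H2 has made 69% of its change in bond order. On average the three forming and breaking bonds stand at 56% of their change in bond order. The blind forecast that the transition state would be central holds: this is a central transition state. Along the path C8-C9 lags behind N6-H2, and along the path N2-H2 and N6-H2 change together.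

That leaves the energy, and we take it slowly. Barriers are counted from the separated molecules; unless something else is named they are given in electronic energy, in the gas phase, at M06-2X/def2-TZVP//B3LYP-D3(BJ)/def2-SVP. We split the climb into what each partner pays and what the pair recovers. The 62.9 kcal/mol of electronic energy to distort partner A, the 7.7 kcal/mol of electronic energy to distort partner B and the electronic interaction energy of -53.6 kcal/mol between them add up to the barrier of 17.0 kcal/mol in electronic energy above the separated molecules at B3LYP-D3(BJ)/def2-SVP in the gas phase. The barrier we carry away from this step is a barrier of 23.2 kcal/mol in electronic energy above the separated molecules at M06-2X/def2-TZVP//B3LYP-D3(BJ)/def2-SVP in the gas phase. The blind forecast of 28.0 kcal/mol for the barrier in electronic energy above the separated molecules at M06-2X/def2-TZVP//B3LYP-D3(BJ)/def2-SVP in the gas phase lies 4.8 kcal/mol over the calculated value.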